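The reaction `COC/[CH:9]=[CH:5]/[CH:1]=[CH:3]/C.C[C:2]#[C:7]C#N>>COC[C@@H:9]1[CH:5]=[CH:1][C@H:3](C)[C:7](C#N)=[C:2]1C` requires two new bonds, C3-C7 and C9-C2. As drawn, from left to right, this step is a Diels-Alder reaction with an alkyne as the dienophile. The diene `C/[CH:3]=[CH:1]/[CH:5]=[CH:9]/COC` is a chain of six carbon atoms that ends in a methoxy group, and both of its double bonds, C5-C9 and C3-C1, are drawn trans. The single bond C1-C5 joins these two double bonds. The dienophile `C[C:2]#[C:7]C#N` is a nitrile with the carbon-carbon triple bond C7-C2. At the termini of the diene unit, C9 bears a methoxymethyl group and C3 bears a methyl group. On the alkyne, C2 bears a methyl group and C7 bears a cyano group. The new bond C3-C7 therefore links the methyl-bearing terminus of the diene to the cyano-bearing alkyne carbon, and the new bond C9-C2 links the methoxymethyl-bearing terminus to the methyl-bearing alkyne carbon. On the product side, C5-C9 drops to a single bond and C3-C1 drops to a single bond. C1-C5 rises to a double bond, and C7-C2 drops to a double bond. The product `COC[C@@H:9]1[CH:5]=[CH:1][C@H:3](C)[C:7](C#N)=[C:2]1C` is one molecule built on a ring of six carbon atoms, with two carbon-carbon double bonds in the ring. C9 and C3 are stereocentres there, each with a defined configuration as drawn. For both reaction energies the reactant side's energy is taken off the product side's: a difference between the separate, relaxed molecules of the two sides; energies, geometries and harmonic frequencies alike come from B3LYP-D3(BJ)/def2-SVP, gas phase; throughout this class two molecules become one; free energies are for ideal gases at 298.15 K, each species at 1 atm. In electronic energy the reaction energy is -60.1 kcal/mol, in free energy -41.5 kcal/mol: this step's correction comes to +18.6 kcal/mol. By itself the entropy term is +14.8 kcal/mol: of two molecules' translation and rotation only one molecule's is left in the product; the remaining +3.8 kcal/mol of the correction comes from zero-point energy and thermal enthalpy. Class aside, over 22,021 computed steps in which two molecules become one, none larger than 28 non-hydrogen atoms, the corrections centre on a median of +18.1 kcal/mol, with four in five between +16.1 kcal/mol and +19.7 kcal/mol; where no class is known, add 18.1 kcal/mol to the electronic reaction energy and keep a margin of 2.0 kcal/mol. That margin comes from the classes counted, most of them cycloadditions, and does not hold for every class: many steps that join two molecules add only about 15 kcal/mol. For the 121 steps counted in this class alone the correction has a median of +16.6 kcal/mol and spans +15.6 kcal/mol to +19.0 kcal/mol in four cases of five; the step told here stands inside that range. On a further step of the class the estimate of the reaction energy in free energy is its electronic reaction energy plus 16.6 kcal/mol, give or take 2.4 kcal/mol (how far that range reaches from its median); neither margin says how accurate a reaction energy is at this level: each measures the spread of the correction. Worked on this step, the rule by the count of molecules gives -42.0 kcal/mol; computed: -41.5 kcal/mol; 0.5 kcal/mol apart, inside the count's margin of 2.0 kcal/mol. With the class's median instead, -60.1 kcal/mol plus 16.6 kcal/mol makes -43.5 kcal/mol, 2.0 kcal/mol away from the computed -41.5 kcal/mol, inside the class's margin of 2.4 kcal/mol; on this step the rule by the count of molecules is the closer of the two.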